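On the left of `COc1ccccc1[S@@:3](=O)[O:4][CH2:1][CH:7]=[CH2:5]>>COc1ccccc1[S@:3](=O)([CH2:5][CH:7]=[CH2:1])=[O:4]`, S3 carries three groups: a benzene ring, a doubly bonded oxygen and the singly bonded O4. As drawn, from left to right, this step is a [2,3] rearrangement of an allyl sulfinate to an allyl sulfone. The benzene ring has a methoxy group on the carbon next to the one bonded to S3. O4 leads into the allyl chain through C1, a methylene carbon, which is bonded to C7, a carbon with one hydrogen. C7 is double bonded to C5, a terminal methylene carbon. Besides their neighbours in the chain, C1 and C5 carry hydrogens alone. C1-O4 breaks, and C5-S3 forms at the other end of the chain. C5-C7 drops to a single bond and C7-C1 rises to a double bond. O4-S3 rises to a double bond. S3 is drawn with a defined configuration in the reactant, where its two oxygens differ; in the product both are doubly bonded. At the saddle point the reacting atoms form a ring of five atoms.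

One level serves throughout, B3LYP-D3(BJ)/def2-SVP, and the energies are electronic; every structure stays as optimised in the gas phase; a solvent model changes the energy alone; each barrier stands above the reactant at its lowest located minimum. For this step a barrier of 34.9 kcal/mol in the gas phase stands beside one of 32.4 kcal/mol in a conductor-like polarizable continuum model of acetonitrile: a change of -2.5 kcal/mol. With 96 steps of this class counted, a median shift of -3.2 kcal/mol is found, and a span of -4.4 kcal/mol to -2.5 kcal/mol for eight of ten; this step, itself counted, lies at the upper edge of that span. Should a further step of the class come up, take 3.2 kcal/mol off its barrier in the gas phase to estimate the one in the conductor-like model of acetonitrile; that estimate has a margin of 1.2 kcal/mol, the span's greatest distance from the median; the margin takes up the spread of the shift: how near a continuum model comes to a real solvent is another matter. On the present step 34.9 kcal/mol less 3.2 kcal/mol comes out at 31.7 kcal/mol, and the calculation in the conductor-like model of acetonitrile has 32.4 kcal/mol, a distance of 0.7 kcal/mol, inside the margin; without the 3.2 kcal/mol of the rule the gap is 2.5 kcal/mol.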